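What sits next to the atoms that react, and what has to be known before any energy can be named? Take the step as drawn: `CC(=O)N(C)[C:2]1=[C:7](C)[CH2:8]C[CH2:6]1>>CC(=O)N(C)[C:2]1=[CH:6]C[CH:8]=[C:7]1C.[H][H]`. The ring of the reactant has five carbons and one double bond. At one end of that double bond, C2 carries a nitrogen that bears a methyl group and an acetyl group. At the other end, C7 carries a methyl group. C6 is bonded to C2 and holds H6, C8 is bonded to C7 and holds H8, and a ring methylene joins C6 to C8. What must change? C8-H8 and C6-H6 break and H8-H6 forms. C7-C2 drops to a single bond, while C8-C7 and C2-C6 rise to a double bond.

The step drawn here, read from left to right, is a loss of dihydrogen from a five-membered ring (a 1,4-elimination across the ring).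

The drawing carries no energy, so what could be inferred from it? The forecaster reasoned that two strong carbon-hydrogen bonds would be traded for one hydrogen-hydrogen bond and one further carbon-carbon pi bond. It expected a clearly uphill reaction. The forecaster judged that the cost should be close to that of a plain cyclopentene losing dihydrogen, eased slightly by conjugation of the nitrogen with the diene. It reasoned that the two hydrogens would have to approach each other across the ring while the pi system shifted. It expected a barrier far above the reaction energy.

A number is worth little until its terms are fixed. The setting, unless another is named: electronic energy, ωB97M-V/def2-TZVP//B3LYP-D3(BJ)/def2-SVP, the gas phase, with a barrier measured from the reactant at its lowest located minimum. How high, then, is the saddle point? The calculation puts it at a barrier of 65.9 kcal/mol at ωB97M-V/def2-TZVP//B3LYP-D3(BJ)/def2-SVP in the gas phase, in electronic energy, above the reactant at its lowest located minimum. The blind forecast of 62.0 kcal/mol for the barrier in electronic energy above the reactant at its lowest located minimum at ωB97M-V/def2-TZVP//B3LYP-D3(BJ)/def2-SVP in the gas phase turned out 3.9 kcal/mol too low.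

Is bare electronic energy the quantity to trust? Zero-point energy is the first thing to ask about, and with it comes a barrier of 60.7 kcal/mol at ωB97M-V/def2-TZVP//B3LYP-D3(BJ)/def2-SVP in the gas phase, in electronic energy with zero-point energy, above the reactant at its lowest located minimum. Enthalpy is next, with a barrier of 60.4 kcal/mol at ωB97M-V/def2-TZVP//B3LYP-D3(BJ)/def2-SVP in the gas phase, in enthalpy, above the reactant at its lowest located minimum. The free energy of activation is the difference in free energy between the saddle point and the reactant, the quantity on which a rate constant depends. The harmonic treatment yields a barrier of 60.8 kcal/mol at ωB97M-V/def2-TZVP//B3LYP-D3(BJ)/def2-SVP in the gas phase, in free energy (harmonic, 1 atm), above the reactant at its lowest located minimum. What of the low modes and the standard state? Here the answer is a barrier of 60.9 kcal/mol at ωB97M-V/def2-TZVP//B3LYP-D3(BJ)/def2-SVP in the gas phase, in free energy (low modes after Grimme, 1 M), above the reactant at its lowest located minimum.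

Does the answer hang on the method? Keeping the structures of the saddle point and of the minima on both sides as B3LYP-D3(BJ)/def2-SVP gave them, the barrier in electronic energy above the reactant at its lowest located minimum in the gas phase is 62.0 kcal/mol at B3LYP-D3(BJ)/def2-SVP, 64.7 kcal/mol at B3LYP-D3(BJ)/6-31G(d), 67.3 kcal/mol at M06-2X/6-311+G(d,p), 67.1 kcal/mol at M06-2X/def2-TZVP and 65.9 kcal/mol at ωB97M-V/def2-TZVP.

Could a surrounding medium matter? Acetonitrile is one test: at B3LYP-D3(BJ)/def2-SVP, in electronic energy, the SMD (solvation model based on density) continuum model of acetonitrile in place of the gas phase moves the barrier, counted from the reactant at its lowest located minimum, by 0.2 kcal/mol: the two values count as about the same. Toluene is the other: at B3LYP-D3(BJ)/def2-SVP, in electronic energy, the SMD (solvation model based on density) continuum model of toluene in place of the gas phase moves the barrier, counted from the reactant at its lowest located minimum, by 0.0 kcal/mol: the two values count as about the same.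

Where does the step lead? The path ends with a reaction energy of 32.3 kcal/mol at ωB97M-V/def2-TZVP//B3LYP-D3(BJ)/def2-SVP in the gas phase, in electronic energy, between the minima at the two ends of the path. The step carries a reaction energy of 34.0 kcal/mol at ωB97M-V/def2-TZVP//B3LYP-D3(BJ)/def2-SVP in the gas phase, in electronic energy, between the separate, relaxed molecules of the two sides. The blind forecast of 27.0 kcal/mol for the reaction energy in electronic energy between the separate, relaxed molecules of the two sides at ωB97M-V/def2-TZVP//B3LYP-D3(BJ)/def2-SVP in the gas phase turned out 7.0 kcal/mol too low.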